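In `CC(=O)[C:1]1=[CH:3][CH2:13][CH2:9][CH:8]=[C:10]1C.Cl[C:4]#[CH:5]>>CC(=O)[c:1]1[cH:3][cH:13][cH:9][cH:8][c:10]1C.Cl[CH:4]=[CH2:5]`, the acetyl group sits on C1 and the methyl group on C10, two neighbouring ring carbons, while chlorine sits directly on C4 of the alkyne and a hydrogen on C5. The step drawn here, read from left to right, is a transfer of two hydrogens from a cyclohexadiene to an alkyne, drawn as one step. The ring of the cyclohexadiene has six carbons, with double bonds between C1 and C3 and between C8 and C10. C13 and C9 are adjacent methylene carbons, and each is joined to a ring carbon bearing one hydrogen: C13 to C3 and C9 to C8. At C13, the H13-C13 bond breaks, and H13 forms a new bond to C5. At C9, the C9-H9 bond breaks, and H9 forms a new bond to C4. The C5-C4 triple bond drops to a double bond. In the ring, C13-C9, C13-C3, C9-C8 and C1-C10 gain double-bond character, and C1-C3 and C8-C10 lose it. The new ring is a benzene ring, and the new alkene carries chlorine and the former H9 on C4, with H13 and the original hydrogen on C5. The geometries come from B3LYP-D3(BJ)/def2-SVP; the barriers, electronic energies in the gas phase, count from the separated molecules. This step's barrier is 22.0 kcal/mol at B3LYP-D3(BJ)/def2-SVP and 33.2 kcal/mol at ωB97M-V/def2-TZVP: it moves by +11.2 kcal/mol. The median move among 46 steps of its class computed alike is +11.0 kcal/mol; the middle eight tenths reach from +10.8 kcal/mol to +11.4 kcal/mol: this step lies inside that span. Take the barrier at B3LYP-D3(BJ)/def2-SVP of a next step computed alike and add the median of its class; the barrier at ωB97M-V/def2-TZVP should lie within 0.4 kcal/mol of that: in the class itself that held for eight of ten or more of the steps. Left as they are, this step's two barriers are 11.2 kcal/mol apart; counting the median in, the sum is 33.0 kcal/mol, the distance 0.2 kcal/mol: within the allowance. This step is not among the 46 steps counted.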